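Student: In `COCC[C:1](C)([CH3:3])[Se@:5](C)=[O:2]>>COCC[C:1](C)=[CH2:3].C[Se:5][OH:2]`, what has to happen to the bonds, and how far does the barrier of this step depend on the kind of calculation?

Tutor: The bond to be made is H3-O2, and the bonds to be broken are H3-C3 and C1-Se5. As drawn, from left to right, this step is a selenoxide syn elimination. The reactant `COCC[C:1](C)([CH3:3])[Se@:5](C)=[O:2]` is a neutral selenoxide. Its selenium, Se5, bears a methyl group and C1, and it is drawn with a double bond to the oxygen O2. C1 is a quaternary carbon: besides Se5 it carries a methyl group, the methyl carbon C3 that holds H3, and a two-carbon chain ending in a methoxy group. Two molecules come out of the step. C3-C1 rises to a double bond in the alkene `[CH2:3]=[C:1](C)CCOC`, where C3 is now a methylene end. In `C[Se:5][OH:2]`, O2 now bears the former H3 and is joined to Se5 by a single bond.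

On geometries from B3LYP-D3(BJ)/def2-SVP throughout: electronic energies in the gas phase, with barriers from the reactant at its lowest located minimum. 17.8 kcal/mol at B3LYP-D3(BJ)/def2-SVP, 24.9 kcal/mol at ωB97M-V/def2-TZVP: this step's barrier moves by +7.1 kcal/mol between the two. In its class the 151 steps computed alike have a median move of +7.8 kcal/mol; eight of ten of those steps lie between +6.2 kcal/mol and +9.4 kcal/mol: this step lies inside that span. A next step of this class computed alike: its barrier at B3LYP-D3(BJ)/def2-SVP plus the class's median, give or take 1.6 kcal/mol, is what to expect at ωB97M-V/def2-TZVP: it held in eight of ten or more of these steps. If nothing is added, this step's barrier at B3LYP-D3(BJ)/def2-SVP is 7.1 kcal/mol off the one at ωB97M-V/def2-TZVP; with the median added the sum reads 25.6 kcal/mol and misses by 0.7 kcal/mol: within the allowance. The 151 steps counted include this step.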